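`[CH:2]#[N+:3][NH-:8].N#C[C:1]1=[CH:9]C(=O)C=CC1=O`

The bonds to make are C2-C9 and N8-C1, and the drawing to read them from is `[CH:2]#[N+:3][NH-:8].N#C[C:1]1=[CH:9]C(=O)C=CC1=O>>N#C[C@@:1]12C(=O)C=CC(=O)[C@@H:9]1[CH:2]=[N:3][NH:8]2`. The step drawn here, read from left to right, is a 1,3-dipolar cycloaddition of a nitrile imine to an alkene.

On the left stands the nitrile imine `[CH:2]#[N+:3][NH-:8]`, a chain of three atoms: C2 with one hydrogen, N3 with the formal plus charge, and N8 with one hydrogen and the formal minus charge. Its partner `N#C[C:1]1=[CH:9]C(=O)C=CC1=O` is a benzoquinone, a six-membered ring with two carbonyl groups, and the alkene that reacts is C1-C9. C1 carries the cyano group and C9 a hydrogen, and each of these two atoms is bonded to a ring carbonyl carbon. On the right stands one molecule, `N#C[C@:1]12[NH:8][N:3]=[CH:2][C@H:9]1C(=O)C=CC2=O`, with a new five-membered ring of C1, C9, C2, N3 and N8 fused to the six-membered ring along C1-C9. No bond breaks outright. C9-C1 drops to a single bond. C2-N3 is a triple bond on the left and a double bond on the right, and the formal charges on N3 and N8 are gone. C1 now has four bonds to heavy atoms: the cyano carbon, a carbonyl carbon, C9 and N8. C1 and C9 are both drawn as stereocentres.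

One set of geometries, optimised at B3LYP-D3(BJ)/def2-SVP, serves both levels; each reaction energy is taken between the separate, relaxed molecules of the two sides; the comparison is of electronic energies in the gas phase. For this step the calculation gives a reaction energy of -46.8 kcal/mol at B3LYP/def2-SVP and of -54.1 kcal/mol at B3LYP-D3(BJ)/def2-SVP: a shift of -7.3 kcal/mol. In this class, with 323 steps counted, the median shift is -7.1 kcal/mol and eight of ten fall between -9.2 kcal/mol and -5.6 kcal/mol; this step is among those counted and lies inside that span. With a further step of this class in hand, take 7.1 kcal/mol off the value at B3LYP/def2-SVP, and the result estimates that step's reaction energy at B3LYP-D3(BJ)/def2-SVP, with a margin of 2.1 kcal/mol, that span's farthest reach from its median; it is the shift's spread that the margin measures: how near either level comes to the true value is another matter. Worked on this step, -46.8 kcal/mol less 7.1 kcal/mol makes -53.9 kcal/mol, where B3LYP-D3(BJ)/def2-SVP gives -54.1 kcal/mol, a gap of 0.2 kcal/mol, inside the margin.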